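Reaction as drawn: `CO[C:4](=[CH2:5])/[CH:8]=[CH:6]/COC/[CH:2]=[CH:1]/OC>>CO[C:4]1=[CH:8][C@H:6]2COC[C@H:2]2[C@H:1](OC)[CH2:5]1`. A methoxy group sits on C4, right next to the bare methylene end C5, and a second methoxy group sits on C1. C6 and C2 each carry one hydrogen and one methylene of an ether link, so the two are joined through a chain of methylene, oxygen, methylene. The reactant is one open chain with three carbon-carbon double bonds: C5-C4, C8-C6 and C1-C2. The single bond C4-C8 links the C5-C4 and C8-C6 double bonds. Two new bonds form, C5-C1 and C6-C2, and no bond breaks as drawn. C5-C4, C8-C6 and C1-C2 each drop to a single bond, and C4-C8 rises to a double bond. The product has two new rings: a six-membered ring of carbon atoms and a five-membered ring that holds the ether oxygen. C1, C2 and C6 are now saturated ring carbons with one hydrogen each, C1 still bearing its methoxy group, and C5 is a ring methylene.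

A card (the numbers of one class's reactions, counted together) of this reaction's class rests on 53 reactions that we have computed ourselves; each is, as drawn, an intramolecular Diels-Alder reaction; they all start from a triene whose diene and alkene are joined by an ether tether; for each the path counted is the one that gives a cis ring fusion. Measured from the minimum at the reactant end of the path, every barrier here is an electronic energy at ωB97M-V/def2-TZVP//B3LYP-D3(BJ)/def2-SVP in the gas phase. With 22.0 kcal/mol as their median, eight of ten of the card's barriers fall between 20.1 kcal/mol and 26.0 kcal/mol. The card checks itself: one member is left out and estimated by the median of the rest, and so each in turn; the mean miss is 2.1 kcal/mol, and for 68% of the members the estimate comes within two kcal/mol. The card's estimate for this reaction, made without it, comes to 21.9 kcal/mol. The calculation on this reaction itself puts the barrier at 26.8 kcal/mol. This reaction's barrier falls over the upper end of the span of eight of ten of the card's barriers. The estimate is 4.9 kcal/mol too low; this miss is larger than the card's mean error, 2.1 kcal/mol. The two forming bonds go by length on the card: the shorter of each reaction with the shorter ones, the longer with the longer; at the saddle point, eight of ten of the card's reactions show the shorter forming bond (C6-C2 here) at 2.12 Å to 2.23 Å; estimate 2.19 Å, calculation 2.15 Å; eight of ten of the card's reactions show the longer forming bond (C5-C1 here) at 2.26 Å to 2.42 Å; estimate 2.33 Å, calculation 2.41 Å.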